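Sultine step, notes to self. The drawing: `C[C:8]1=[C:5](c2ccco2)[CH2:1][O:6][S@@:9](=O)[CH2:4]1>>C[C:8]([C:5](c1ccco1)=[CH2:1])=[CH2:4].O=[S:9]=[O:6]`. The reactant is a six-membered ring with one ring double bond, C8-C5. A methyl group sits on C8 and a furyl group on C5. Next to those two carbons stand the methylene carbons: C1 carries O6, and C4 carries S9. S9 is joined to O6 in the ring and bears one more oxygen outside it. As drawn, two bonds break, C4-S9 and C1-O6. C4-C8 and C5-C1 each rise to a double bond, C8-C5 drops to a single bond, and O6-S9 rises to a double bond. As drawn, from left to right, this step is a retro-hetero-Diels-Alder loss of sulfur dioxide from a sultine to a diene. The transition state is exo, and its reacting atoms form a ring of six.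

The forecaster reasoned that the sulfur-carbon and carbon-oxygen bonds would be weak and easy to stretch. It expected the methyl and furyl groups to help a transition state with much diene character. The forecaster judged that opening the ring should not cost much. The forecaster argued that losing two sigma bonds for two extra pi bonds should leave the step mildly uphill in electronic energy. It expected the conjugated furyl diene to reduce that cost.

Energy convention: unless something else is named, an energy here is an electronic energy at ωB97M-V/def2-TZVP on geometries from B3LYP-D3(BJ)/def2-SVP in the gas phase and a barrier is counted from the reactant at its lowest located minimum. Start from the bare electronic energy: the calculation gives a barrier of 28.2 kcal/mol in electronic energy above the reactant at its lowest located minimum at ωB97M-V/def2-TZVP//B3LYP-D3(BJ)/def2-SVP in the gas phase. The blind forecast of 24.0 kcal/mol for the barrier in electronic energy above the reactant at its lowest located minimum at ωB97M-V/def2-TZVP//B3LYP-D3(BJ)/def2-SVP in the gas phase turned out 4.2 kcal/mol too low.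

Now the other kinds of energy. Zero-point energy is the vibrational energy that a molecule keeps in its lowest vibrational state. With that term included, the step has a barrier of 26.1 kcal/mol in electronic energy with zero-point energy above the reactant at its lowest located minimum at ωB97M-V/def2-TZVP//B3LYP-D3(BJ)/def2-SVP in the gas phase. Enthalpy comes next, with a barrier of 26.3 kcal/mol in enthalpy above the reactant at its lowest located minimum at ωB97M-V/def2-TZVP//B3LYP-D3(BJ)/def2-SVP in the gas phase. Harmonic free energy brings a barrier of 25.7 kcal/mol in free energy (harmonic, 1 atm) above the reactant at its lowest located minimum at ωB97M-V/def2-TZVP//B3LYP-D3(BJ)/def2-SVP in the gas phase. Treating the low modes differently gives a barrier of 25.7 kcal/mol in free energy (low modes after Grimme, 1 atm) above the reactant at its lowest located minimum at ωB97M-V/def2-TZVP//B3LYP-D3(BJ)/def2-SVP in the gas phase. Changing the standard state gives a barrier of 25.7 kcal/mol in free energy (harmonic, 1 M) above the reactant at its lowest located minimum at ωB97M-V/def2-TZVP//B3LYP-D3(BJ)/def2-SVP in the gas phase. With both changes, the step has a barrier of 25.7 kcal/mol in free energy (low modes after Grimme, 1 M) above the reactant at its lowest located minimum at ωB97M-V/def2-TZVP//B3LYP-D3(BJ)/def2-SVP in the gas phase.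

Same geometries, other levels. With the saddle point and the minima on both sides kept as optimised at B3LYP-D3(BJ)/def2-SVP, the barrier in electronic energy above the reactant at its lowest located minimum in the gas phase comes to 22.5 kcal/mol at B3LYP-D3(BJ)/def2-SVP, 30.3 kcal/mol at M06-2X/6-311+G(d,p), 28.7 kcal/mol at M06-2X/def2-TZVP and 28.2 kcal/mol at ωB97M-V/def2-TZVP. Now the shifts. With B3LYP-D3(BJ)/def2-SVP as the reference, M06-2X/6-311+G(d,p)//B3LYP-D3(BJ)/def2-SVP gives a barrier, counted from the reactant at its lowest located minimum, that is 7.8 kcal/mol higher, in electronic energy in the gas phase. Likewise, with B3LYP-D3(BJ)/def2-SVP as the reference, M06-2X/def2-TZVP//B3LYP-D3(BJ)/def2-SVP gives a barrier, counted from the reactant at its lowest located minimum, that is 6.2 kcal/mol higher, in electronic energy in the gas phase.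

The barrier, counted from the reactant at its lowest located minimum, moves by 0.3 kcal/mol on the way from the gas phase into a conductor-like polarizable continuum model of acetonitrile, at B3LYP-D3(BJ)/def2-SVP, in electronic energy: the two values count as about the same. Next, the barrier, counted from the reactant at its lowest located minimum, moves by 0.6 kcal/mol on the way from the gas phase into the SMD (solvation model based on density) continuum model of acetonitrile, at B3LYP-D3(BJ)/def2-SVP, in electronic energy: the two values count as about the same. Then, the barrier, counted from the reactant at its lowest located minimum, moves by 0.2 kcal/mol on the way from the gas phase into a conductor-like polarizable continuum model of toluene, at B3LYP-D3(BJ)/def2-SVP, in electronic energy: the two values count as about the same. Finally, the barrier, counted from the reactant at its lowest located minimum, moves by 0.5 kcal/mol on the way from the gas phase into the SMD (solvation model based on density) continuum model of toluene, at B3LYP-D3(BJ)/def2-SVP, in electronic energy: the two values count as about the same.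

Where the step leads. The path has a 4.4 kcal/mol reaction energy in electronic energy between the minima at the two ends of the path at ωB97M-V/def2-TZVP//B3LYP-D3(BJ)/def2-SVP in the gas phase. The geometry's level has a 7.9 kcal/mol reaction energy in electronic energy between the minima at the two ends of the path at B3LYP-D3(BJ)/def2-SVP in the gas phase. The calculation also reaches a 10.7 kcal/mol reaction energy in electronic energy between the separate, relaxed molecules of the two sides at ωB97M-V/def2-TZVP//B3LYP-D3(BJ)/def2-SVP in the gas phase. The blind forecast of 6.0 kcal/mol for the reaction energy in electronic energy between the separate, relaxed molecules of the two sides at ωB97M-V/def2-TZVP//B3LYP-D3(BJ)/def2-SVP in the gas phase turned out 4.7 kcal/mol too low.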